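`O=C[C:7](/[CH:4]=[CH:2]/COC[CH:6]=[CH2:3])=[CH2:9]`

C7 carries a formyl group and is double-bonded to a methylene end, C9. Its other neighbour, C4, is double-bonded to C2, so the four carbons C9, C7, C4 and C2 form a conjugated diene with the formyl group on an inner carbon. C2 also carries a methylene group that leads through an ether oxygen and a second methylene group to C6, and C6 is double-bonded to the terminal carbon C3. The tether between C2 and C6 thus holds three atoms, and both alkene units belong to one molecule. C3 and C9 are both terminal methylene carbons, while C2 and C6 each carry one hydrogen and the tether.

The step as drawn runs `O=C[C:7](/[CH:4]=[CH:2]/COC[CH:6]=[CH2:3])=[CH2:9]>>O=C[C:7]1=[CH:4][C@H:2]2COC[C@H:6]2[CH2:3][CH2:9]1`. The step drawn here, read from left to right, is an intramolecular Diels-Alder reaction.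

Two bonds form, C2-C6 and C9-C3. C4-C7 rises to a double bond, and C2-C4, C7-C9 and C6-C3 each drop to a single bond. The product holds a six-membered carbocycle fused to a five-membered ring that contains the ether oxygen, and the formyl group stays on the six-membered ring, on a carbon of its one remaining double bond. In the calculation the ring fusion at the saddle point is cis.

Here the level is B3LYP-D3(BJ)/def2-SVP in the gas phase, energies are told in electronic energy and a barrier is measured from the minimum at the reactant end of the path, save where something else is named. The bond orders are of Wiberg's kind, in the IAO basis and the charges are IAO charges.

Which distances separate C2 from C6 and C9 from C3 on the way up? The point at 25% of the stretch of the path in which the bonds change has an electronic energy at B3LYP-D3(BJ)/def2-SVP in the gas phase of 12.3 kcal/mol above the minimum at the reactant end of the path, with 2.53 Å for C2-C6 (bond order 0.11), 2.41 Å for C9-C3 (0.18).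

Where does the transition state lie? 42% of the stretch of the path in which the bonds change lies before the transition state.

How high is that transition state? The calculation gives a barrier of 15.4 kcal/mol in electronic energy above the minimum at the reactant end of the path at B3LYP-D3(BJ)/def2-SVP in the gas phase. Beside it stands a barrier of 20.8 kcal/mol in electronic energy above the minimum at the reactant end of the path at ωB97M-V/def2-TZVP//B3LYP-D3(BJ)/def2-SVP in the gas phase.

How far have the forming bonds come at the transition state, and does that make it early or late? At the transition state the two forming bonds stand, on average, at 33% of their change in bond order; under 40% counts as early and over 60% as late, so it is early; the per cent of the stretch measures something else, the place on the way. The path has a single stage.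

What do C2-C6 and C9-C3 look like on the far side of the transition state? The point at 76% of the stretch of the path in which the bonds change has an electronic energy at B3LYP-D3(BJ)/def2-SVP in the gas phase of 6.0 kcal/mol below the minimum at the reactant end of the path, with 2.03 Å for C2-C6 (bond order 0.72), 1.73 Å for C9-C3 (0.89).

From the point at 76% of that stretch the energy has 34.2 kcal/mol yet to fall to the minimum at the product end of the path. The step has a -40.2 kcal/mol reaction energy in electronic energy between the minima at the two ends of the path at B3LYP-D3(BJ)/def2-SVP in the gas phase.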